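`COc1cccc([C:4]2=[C:2](C#N)[C@H:9]3O[C@@H:3]2[CH:1]=[CH:6]3)c1`

A cyano group sits on C2 and a meta-methoxyphenyl ring on C4, the two ends of a carbon-carbon double bond in the left-hand structure of `COc1cccc([C:4]2=[C:2](C#N)[C@H:9]3O[C@@H:3]2[CH:1]=[CH:6]3)c1>>COc1cccc([C:4]#[C:2]C#N)c1.o1[cH:9][cH:6][cH:1][cH:3]1`. Next to them stand C9 and C3, the two bridgehead carbons, each carrying one hydrogen and each tied to the same bridging oxygen. C9 is bonded to C2, and C3 is bonded to C4. The remaining two-carbon bridge is C6 and C1, joined by a second double bond, with C6 attached to C9 and C1 attached to C3. So six carbons form a ring, and the oxygen spans it from C9 to C3.

The right-hand side holds two molecules. One is furan, a five-membered ring made of the oxygen, C9, C6, C1 and C3. The other is a chain: the methoxyphenyl ring on C4, a triple bond from C4 to C2, and the cyano group on C2. Comparing the two sides, C9-C2 and C3-C4 are the only links between the furan part and the chain, and both break. Both carbon-oxygen bonds of the bridge stay in place, and that oxygen becomes the ring oxygen of furan. In the same step, C9-C6 and C1-C3 rise to double bonds, C6-C1 drops to a single bond, and C4-C2 becomes a triple bond. Neither the cyano group nor the methoxyphenyl ring has a bond that changes. Read from right to left, this is a Diels-Alder addition to furan; read as drawn, it is the retro reaction. How high is the barrier to breaking C9-C2 and C3-C4?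

Energies are electronic, at B3LYP-D3(BJ)/def2-SVP; the barrier is counted from the minimum at the reactant end of the path; each number in a solvent rests on single points at the gas-phase geometries and is set against the gas phase; 0.5 kcal/mol or less counts as about the same. The calculation gives this step a barrier of 33.0 kcal/mol in the gas phase. For acetonitrile, the conductor-like model lowers the barrier by 0.6 kcal/mol; SMD lowers it by 0.1 kcal/mol: the second counts as about the same as in the gas phase. For toluene, the conductor-like model lowers the barrier by 0.3 kcal/mol; SMD raises it by 0.1 kcal/mol: both count as about the same as in the gas phase. Between the two solvents in the conductor-like model the barrier differs by 0.3 kcal/mol, which counts as about the same. The charges are IAO charges. The labelled atoms are the bridgehead carbons C9 and C3, the alkene carbons C6 and C1, and the carbons C2 and C4 that carry the cyano group and the methoxyphenyl ring; at them C9-C2 and C3-C4 break, C9-C6 and C1-C3 rise to double bonds, C6-C1 drops to a single bond, and C4-C2 becomes a triple bond. At the transition state the labelled atoms bear about as much charge, signs aside, as at the reactant end of the path. Take 100 steps computed alike whose labelled atoms bear about as much charge, signs aside, at the transition state: acetonitrile in the conductor-like model lowers the barrier in 46 of them, leaves it about the same in 36 and raises it in 18; this step is among the 46 with the lower barrier; in SMD acetonitrile leaves this step's barrier about the same.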